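Student: When somebody quotes the barrier of this cycloaddition, which number do they mean?

Tutor: Let us look at the molecules before any number. The diene `[CH2:5]=[CH:8][C:1](=[CH2:6])OC` carries a methoxy group on C1, and its two methylene ends are C5 and C6. The alkene partner `O=C/[CH:3]=[CH:9]/C(F)(F)F` has the aldehyde group on C3 and the trifluoromethyl group on C9. Two bonds form, C5-C9 and C6-C3, and the reacting atoms make a ring of six atoms at the saddle point, in the exo shape. The product is `COC1=CC[C@@H](C(F)(F)F)[C@H](C=O)C1`.

From the structures alone, the forecaster reasoned that the methoxy group would feed electron density into the diene, while it thought that the aldehyde and trifluoromethyl groups would pull density out of the alkene. It reasoned that this pairing should ease the climb. The forecaster judged that the orientation of the two partners would cost something, and it thought that the trifluoromethyl group would add to the barrier. For the reaction energy, the forecaster argued that trading two pi bonds for two sigma bonds should release energy, and it expected the lost conjugation of the diene to take a part of that back.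

Now an energy needs a convention: barriers are counted from the separated molecules; unless something else is named they are given in electronic energy, in the gas phase, at ωB97M-V/def2-TZVP//B3LYP-D3(BJ)/def2-SVP. Under that convention the saddle point stands for a barrier of 16.1 kcal/mol in electronic energy above the separated molecules at ωB97M-V/def2-TZVP//B3LYP-D3(BJ)/def2-SVP in the gas phase. On the height of the climb, the blind forecast of 15.0 kcal/mol for the barrier in electronic energy above the separated molecules at ωB97M-V/def2-TZVP//B3LYP-D3(BJ)/def2-SVP in the gas phase lies 1.1 kcal/mol under the calculated value and counts as a hit. The blind forecast of -38.0 kcal/mol for the reaction energy in electronic energy between the separate, relaxed molecules of the two sides at ωB97M-V/def2-TZVP//B3LYP-D3(BJ)/def2-SVP in the gas phase lies 10.7 kcal/mol over the calculated value.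

Next we change the kind of energy, step by step. With the vibrational ground level included, going from electronic energy to electronic energy with zero-point energy at B3LYP-D3(BJ)/def2-SVP in the gas phase raises the barrier, counted from the separated molecules, by 1.6 kcal/mol. For the thermal step, going from electronic energy to enthalpy at B3LYP-D3(BJ)/def2-SVP in the gas phase moves the barrier, counted from the separated molecules, by 0.9 kcal/mol, which counts as about the same. Then comes the free energy: going from electronic energy to free energy (harmonic, 1 atm) at B3LYP-D3(BJ)/def2-SVP in the gas phase raises the barrier, counted from the separated molecules, by 15.3 kcal/mol. With the soft vibrations treated separately, the same saddle point has a barrier of 32.1 kcal/mol in free energy (low modes after Grimme, 1 atm) above the separated molecules at ωB97M-V/def2-TZVP//B3LYP-D3(BJ)/def2-SVP in the gas phase. The standard state of a free energy for dissolved species is a fixed reference concentration of one mole per litre in place of a reference pressure. In that standard state the calculation yields a barrier of 30.2 kcal/mol in free energy (low modes after Grimme, 1 M) above the separated molecules at ωB97M-V/def2-TZVP//B3LYP-D3(BJ)/def2-SVP in the gas phase.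

The remaining choice is the starting point of the count. The two partners form a complex, and from there the calculation gives a barrier of 19.4 kcal/mol in electronic energy above the complex of the two partners at ωB97M-V/def2-TZVP//B3LYP-D3(BJ)/def2-SVP in the gas phase. As for the distance between the two zeros, counted from the complex of the two partners the barrier in electronic energy at B3LYP-D3(BJ)/def2-SVP in the gas phase is 6.3 kcal/mol higher than counted from the separated molecules. One caution: in a basis of this size each partner borrows the other's basis functions once the two are close, which lowers the complex and the transition state by a few kcal/mol against the separated molecules (basis-set superposition).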